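In `COC(=O)C[c:3]1[n:5][s:8][c:2](=O)[o:9]1>>COC(=O)C[C:3]#[N+:5][S-:8].O=[C:2]=[O:9]`, the bonds to be broken are C3-O9 and S8-C2, the bonds that gain order are C3-N5 and C2-O9, and no new connection between two atoms has to be made. The step drawn here, read from left to right, is a loss of carbon dioxide from a 1,3,4-oxathiazol-2-one to a nitrile sulfide. The reactant `COC(=O)C[c:3]1[n:5][s:8][c:2](=O)[o:9]1` is a neutral molecule built on a ring of five atoms, which run C3, N5, S8, C2, O9 and back to C3. Written with localised bonds, the ring has C3-N5 as a double bond. C2 is a carbonyl carbon: it carries an exocyclic oxygen atom by a double bond and has S8 and O9 as its ring neighbours. O9 is the ring oxygen and links C2 to C3. N5 and S8 carry no further group. The sole substituent stands on C3: a methylene group that leads to a methyl ester. This side chain holds none of the changing bonds, and neither do the nitrogen-sulfur bond and the exocyclic carbon-oxygen double bond. With C3-O9 and S8-C2 broken, the ring is gone and two molecules stand in its place. In the nitrile sulfide `COC(=O)C[C:3]#[N+:5][S-:8]`, C3-N5 rises to a triple bond, N5 bears a formal positive charge, and S8, now a terminal atom held by its single bond to N5, bears a formal negative charge. In carbon dioxide, `O=[C:2]=[O:9]`, C2-O9 rises to a double bond, and C2 bears two double bonds to oxygen. Counted from the reactant at its lowest located minimum; in this class one molecule passes through the saddle point; all at B3LYP-D3(BJ)/def2-SVP, geometries and harmonic frequencies too, as an ideal gas at 298.15 K and 1 atm. A Gibbs free energy of activation adds to the electronic barrier the changes in zero-point energy, thermal enthalpy and, times minus the temperature, entropy. This reaction's barrier: 34.3 kcal/mol in electronic energy, 31.1 kcal/mol in free energy; the correction is -3.2 kcal/mol. By itself the entropy term is -1.5 kcal/mol: on one molecule's way to the saddle point, translation and nearly all rotation stay as they were. Over 197 counted reactions of the class: a median of -3.4 kcal/mol, -4.0 kcal/mol to -2.9 kcal/mol for four in five; here it lies inside that range. Among these reactions a correction of -3.4 kcal/mol brought the electronic barrier to the one in free energy, within a margin of 0.6 kcal/mol, in at least four cases in five. Here: 30.9 kcal/mol with the median correction, 31.1 kcal/mol by the calculation: 0.2 kcal/mol apart, inside the margin. This step's electronic barrier is better taken from ωB97M-V/def2-TZVP, which on the same geometries gives 41.3 kcal/mol.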